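Look first at what sits where on the drawing. The starting ether, `[CH2:9]=[CH:7][CH2:2][O:3][c:6]1[cH:13][cH:4][c:11](C(=O)OCC)[cH:12][cH:5]1`, is a benzene ring with two groups set opposite each other: C6 carries the allyl ether through O3, and C11 carries the ethyl ester. The chain runs from O3 to the methylene C2, then to C7 and on to the terminal alkene carbon C9. Next door to C6 sits C13, which holds a hydrogen and nothing else, and C4 lies between C13 and the ester-bearing C11. On the other side of the ring, C5 and C12 link C6 back to C11.

The product as drawn, `[CH2:2]=[CH:7][CH2:9][C@@H:13]1[CH:4]=[C:11](C(=O)OCC)[CH:12]=[CH:5][C:6]1=[O:3]`, has the same atoms in a new arrangement. C13 still holds its hydrogen and now also carries the chain through C9, with the alkene at the far end between C7 and C2. O3 is a ketone oxygen on C6, and the ester stays put on C11.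

Reading the two drawings against each other, one bond forms, C13-C9, and one breaks, O3-C2. C6-O3 rises to a double bond and C2-C7 rises to a double bond, while C7-C9 drops to a single bond. Inside the ring, C4-C11 and C12-C5 rise to double bonds, and C13-C6 and C13-C4 drop to single bonds. The calculation has six atoms in a chair-shaped ring at the transition state: O3, C2, C7, C9, C13 and C6.

The step drawn here, read from left to right, is a Claisen-type [3,3]-sigmatropic rearrangement of an allyl vinyl or allyl aryl ether, sulfide or amine.

What should one expect from the structures alone? The forecaster reasoned that giving up the benzene ring would be the main cost of the step. The forecaster thought the allyl chain would add no cost of its own. It judged the ester on C11 too remote from C13 to change the barrier much. The forecaster guessed a single figure for the barrier on that reasoning. On timing, the forecaster argued that O3-C2 would change before C13-C9. The forecaster thought O3-C2 the weaker bond, and it reasoned that forming C13-C9 would disrupt the ring. The forecaster thought the dienone less stable than the ether, and it concluded that the transition state should be late. The forecaster pictured one passage with no intermediate, and it concluded that the path would run in one stage.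

Now the calculation. Barriers are counted from the minimum at the reactant end of the path; unless something else is named they are given in electronic energy, in the gas phase, at B3LYP-D3(BJ)/def2-SVP. By bond order is meant the Wiberg bond order in the IAO basis, by charge the IAO charge.

Two distances tell the story of this step: O3-C2 on the ether side and the gap C13-C9 across to the ring. Read both near the front of the stretch.

At 3% of the stretch of the path in which the bonds change the electronic energy at B3LYP-D3(BJ)/def2-SVP in the gas phase is 13.6 kcal/mol above the minimum at the reactant end of the path, with C13-C9 at 2.62 Å (bond order 0.04), O3-C2 at 1.50 Å (0.87).

From there the eye goes to the top of the climb. Where does the transition state lie? The transition state lies at 54% of the stretch of the path in which the bonds change. What do the same two bonds look like at that top? At 54% of the stretch of the path in which the bonds change the electronic energy at B3LYP-D3(BJ)/def2-SVP in the gas phase is 34.6 kcal/mol above the minimum at the reactant end of the path, with C13-C9 at 2.21 Å (bond order 0.36), O3-C2 at 2.15 Å (0.27). At 54% of that stretch the path is not yet at its end: the energy there lies 20.8 kcal/mol above the minimum at the product end of the path. Across the whole step the calculation finds a 13.8 kcal/mol reaction energy in electronic energy between the minima at the two ends of the path at B3LYP-D3(BJ)/def2-SVP in the gas phase.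

How high is that top? The step has a barrier of 34.6 kcal/mol in electronic energy above the minimum at the reactant end of the path at B3LYP-D3(BJ)/def2-SVP in the gas phase. Beside it stands a barrier of 40.4 kcal/mol in electronic energy above the minimum at the reactant end of the path at ωB97M-V/def2-TZVP//B3LYP-D3(BJ)/def2-SVP in the gas phase. For the height itself, the blind forecast of 33.0 kcal/mol for the barrier in electronic energy above the minimum at the reactant end of the path at B3LYP-D3(BJ)/def2-SVP in the gas phase came out 1.6 kcal/mol too low, which counts as a hit.

How do the two main bonds share out the work? O3-C2 reaches half of its change at 38% of the stretch of the path in which the bonds change, and C13-C9 reaches half of its change at 63% of that stretch. On the sequence, the blind forecast that O3-C2 would change before C13-C9 along the path holds: along the path C13-C9 lags behind O3-C2. The forecast that the transition state would be late does not hold: judged by how far the bond changes have come, the transition state is central. Seen whole, the forecast that the path would run in one stage holds: the path has a single stage.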